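Two bonds are drawn as breaking in `COC(=O)[C:9]1=[CH:6][C@@H:4]2[C@@](C)(Br)C[C@H:1]1[O:8][C:7]2=O>>COC(=O)[C:9]1=[CH:1]C[C@](C)(Br)[CH:4]=[CH:6]1.O=[C:7]=[O:8]`: C4-C7 and C1-O8. No bond is drawn as forming between atoms that stood apart in the reactant.

Read the reactant atom by atom. A six-membered carbon ring runs through C1, C9, C6, C4, the carbon that bears the methyl group and the bromine, and a methylene carbon. C9 carries the ester group and is double-bonded to C6. The carbon with the bromine is joined to C4, and the methylene carbon links it to C1. C1 and C4 are the bridgeheads. A lactone bridge of two atoms spans them, with O8 on C1 and C7 on C4, and C7 also bears a carbonyl oxygen.

Now read the right-hand side. The six-membered carbon ring remains, with the ester group still on C9 and the methyl group and the bromine still on their carbon. C9-C1 rises to a double bond. C4-C6 rises to a double bond. C6-C9 drops to a single bond. O8-C7 gains double-bond character, and C7 leaves with its two oxygens as carbon dioxide.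

The step drawn here, read from left to right, is a retro-Diels-Alder loss of carbon dioxide from the bicyclic adduct of a 2-pyrone and an alkene.

From here on the text needs energies and bond orders. What follows is electronic energy at B3LYP-D3(BJ)/def2-SVP in the gas phase wherever nothing else is named, with each barrier counted from the minimum at the reactant end of the path. The bond orders are of Wiberg's kind, in the IAO basis. The path runs in one stage.

Where does the transition state lie? The transition state comes at 51% of the stretch of the path in which the bonds change.

How high is the barrier? The climb comes out as a 32.1 kcal/mol barrier in electronic energy above the minimum at the reactant end of the path at B3LYP-D3(BJ)/def2-SVP in the gas phase, and right beside it stands a 38.3 kcal/mol barrier in electronic energy above the minimum at the reactant end of the path at ωB97M-V/def2-TZVP//B3LYP-D3(BJ)/def2-SVP in the gas phase.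

How do C4-C7 and C1-O8 stand at the top of the climb? At 50% of the stretch of the path in which the bonds change the electronic energy at B3LYP-D3(BJ)/def2-SVP in the gas phase is 32.1 kcal/mol above the minimum at the reactant end of the path, with C4-C7 at 1.83 Å (bond order 0.56), C1-O8 at 2.10 Å (0.32).

How far have the bond changes come at the transition state? Judged by how far the bond changes have come at the transition state, 55% on average (under 40% early, over 60% late), the transition state is central; the per cent of the stretch says where it lies on the way, which is another measure.

Then look at C4-C7 and C1-O8 once more: at 77% of the stretch of the path in which the bonds change the electronic energy at B3LYP-D3(BJ)/def2-SVP in the gas phase is 22.5 kcal/mol above the minimum at the reactant end of the path, with C4-C7 at 2.15 Å (bond order 0.20), C1-O8 at 2.29 Å (0.08).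

At 77% of that stretch the path is not yet at its end: the energy there lies 32.7 kcal/mol above the minimum at the product end of the path. The calculation gives a reaction energy in electronic energy between the minima at the two ends of the path at B3LYP-D3(BJ)/def2-SVP in the gas phase that comes to -10.2 kcal/mol.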